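Start with what sits at the reacting atoms in `O=[S@:6](c1ccc(Cl)cc1)[O:4][CH2:7][CH:3]=[CH2:9]>>O=[S@@:6](c1ccc(Cl)cc1)([CH2:9][CH:3]=[CH2:7])=[O:4]`: S6 carries a chlorophenyl ring with the chlorine para to sulfur, a doubly bonded oxygen, and O4, and O4 holds the allyl chain through its methylene carbon C7. The step drawn here, read from left to right, is a [2,3] rearrangement of an allyl sulfinate to an allyl sulfone. What do you have on the left? The sulfinate, whose chain runs from O4 through C7 and C3 to the methylene end C9, with the double bond between C3 and C9. And on the right? The sulfone, where sulfur holds two doubly bonded oxygens, the chlorophenyl ring and now the carbon C9. Which bonds must change? The new bond C9-S6 forms, and C7-O4 breaks. What happens along the chain? C9-C3 drops to a single bond, and C3-C7 rises to a double bond, which makes C7 the methylene end of the product. At sulfur, O4-S6 rises to a double bond. At the saddle point, the reacting atoms form a ring of five atoms. As its zero a barrier has the reactant at its lowest located minimum; the structures are the gas-phase ones throughout, and a solvent model is laid on them in single-point calculations; barriers are told in electronic energy, at B3LYP-D3(BJ)/def2-SVP. The barrier of this step is 32.4 kcal/mol in a conductor-like polarizable continuum model of acetonitrile, 32.8 kcal/mol in the SMD (solvation model based on density) continuum model of acetonitrile: a change of +0.4 kcal/mol. Looking at all 96 counted steps of this class, this change of model moves the barrier by +0.5 kcal/mol in the median; +0.3 kcal/mol to +0.9 kcal/mol covers eight of ten steps; this step, itself counted, lies within that span. Should a further step of the class come up, to get the barrier in the SMD model of acetonitrile, add 0.5 kcal/mol to the one in the conductor-like model of acetonitrile; the margin that goes with the estimate is 0.4 kcal/mol (so far does the span reach from its median); the margin is as wide as the shift scatters in the class and says nothing of a model's accuracy; the margin of this class is larger than half of its median shift (0.4 kcal/mol against 0.5 kcal/mol): in eight of ten counted steps the barrier shifts the same way, by +0.3 kcal/mol at one end and +0.9 kcal/mol at the other. Worked through for this step, 32.4 kcal/mol plus 0.5 kcal/mol equals 32.9 kcal/mol; in the SMD model of acetonitrile the calculation finds 32.8 kcal/mol; the two lie 0.1 kcal/mol apart, inside the margin; the barrier in the conductor-like model of acetonitrile, left as it is, lies 0.4 kcal/mol from the value computed in the SMD model of acetonitrile.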